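Notes to self: ylide plus alkyne, which end meets which. Read the drawing before anything else. The ylide `C=C/[CH:2]=[N+:3](\C)[CH2-:4]` has N3 in the middle with a methyl group on it. To one side sits C2, double-bonded to N3 and carrying a vinyl group and a hydrogen. To the other side sits C4, a bare methylene end that holds the formal minus charge, while N3 holds the formal plus. The alkyne `OC[C:8]#[CH:6]` has two different ends as well: C8 bears a hydroxymethyl group and C6 bears only a hydrogen. The reacting atoms are C2 and C4 on one molecule, C6 and C8 on the other.

Two pairings are possible, and each closes a ring of five atoms: C2, N3, C4 and the two alkyne carbons. One is the substituted carbon at substituted carbon path, `C=C/[CH:2]=[N+:3](\C)[CH2-:4].OC[C:8]#[CH:6]>>C=C[C@@H:2]1[N:3](C)[CH2:4][CH:6]=[C:8]1CO`. There C2-C8 forms and C4-C6 forms, and the hydroxymethyl group ends up on the ring carbon next to C2, in `C=C[C@H]1C(CO)=CCN1C`. The other is the substituted carbon at unsubstituted carbon path, `C=C/[CH:2]=[N+:3](\C)[CH2-:4].OC[C:8]#[CH:6]>>C=C[C@@H:2]1[N:3](C)[CH2:4][C:8](CO)=[CH:6]1`. There C2-C6 forms and C4-C8 forms, and the hydroxymethyl group lands on the ring carbon next to C4, in `C=C[C@H:2]1[CH:6]=[C:8](CO)[CH2:4][N:3]1C`. In both products C2-N3 drops to a single bond, and the two alkyne carbons stay joined by a ring double bond.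

What would one expect from these structures alone? The forecaster reasoned that the ylide would be the electron-rich partner and the alkyne a weak acceptor. It thought that the donor character would sit more heavily on C4, with the vinyl group at C2 spreading charge outward. It expected the alkyne to accept more readily at C6. That pairing of C4 with C6 should give an electronic pull toward the substituted carbon at substituted carbon path. The forecaster reasoned that this pull would be small on a weakly polarized alkyne. Against it, the forecaster argued that C2 approaching C8 would set the vinyl and hydroxymethyl groups side by side across one forming bond, at a small cost. In the other orientation each substituted atom should meet a hydrogen-bearing partner. It thought too that the hydroxyl group might lean toward C4 as C8 approached it, for a small extra stabilization. The forecaster judged that these two effects would outweigh the electronic pull. The forecaster expected that the substituted carbon at unsubstituted carbon path would have the lower barrier.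

Energies are given in electronic energy at ωB97M-V/def2-TZVP//B3LYP-D3(BJ)/def2-SVP in the gas phase and a barrier is counted from the separated molecules, unless something else is named. The blind forecast that the substituted carbon at unsubstituted carbon path would have the lower barrier does not hold: the barrier in electronic energy above the separated molecules at ωB97M-V/def2-TZVP//B3LYP-D3(BJ)/def2-SVP in the gas phase on the substituted carbon at unsubstituted carbon path, -1.7 kcal/mol, and that on the substituted carbon at substituted carbon path, -1.6 kcal/mol, are about the same.

Now the saddle points themselves, each a ring of five reacting atoms. The charges are IAO charges and the bond orders are of Wiberg's kind, in the IAO basis, at B3LYP-D3(BJ)/def2-SVP. For the pairing of C2 with C8, C4-C6 at the transition state of the substituted carbon at substituted carbon path, 2.38 Å, is shorter than C2-C8, 2.61 Å. Turning to the pairing of C2 with C6, C4-C8 at the transition state of the substituted carbon at unsubstituted carbon path, 2.42 Å, is shorter than C2-C6, 2.46 Å. C4-C8 and C2-C6 are about equally far along at the transition state of the substituted carbon at unsubstituted carbon path. As for the position along each path, the transition state is early in both paths.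

Back to the energies: the barrier in electronic energy above the separated molecules at ωB97M-V/def2-TZVP//B3LYP-D3(BJ)/def2-SVP in the gas phase of the substituted carbon at substituted carbon path and that of the substituted carbon at unsubstituted carbon path lie 0.1 kcal/mol apart, which counts as about the same. The substituted carbon at unsubstituted carbon path and the substituted carbon at substituted carbon path lie too close to name a winner.

Next, the charges, with the paths set side by side. The charge on C4 at the transition state of the substituted carbon at unsubstituted carbon path, -0.28 e, and that at the transition state of the substituted carbon at substituted carbon path, -0.27 e, are about the same. The other three reacting carbons carry -0.13 e on C2 at the transition state of the substituted carbon at substituted carbon path, -0.09 e on C8 and -0.26 e on C6. On the rival saddle point, the same three carbons carry -0.11 e on C2 at the transition state of the substituted carbon at unsubstituted carbon path, -0.27 e on C6 and -0.09 e on C8.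

For the two ring products, the reaction energy in electronic energy between the separate, relaxed molecules of the two sides at ωB97M-V/def2-TZVP//B3LYP-D3(BJ)/def2-SVP in the gas phase on the substituted carbon at unsubstituted carbon path, -84.9 kcal/mol, and that on the substituted carbon at substituted carbon path, -85.1 kcal/mol, are about the same. The barriers come back once more: the barrier in electronic energy above the separated molecules at B3LYP-D3(BJ)/def2-SVP in the gas phase on the substituted carbon at unsubstituted carbon path, -3.3 kcal/mol, and that on the substituted carbon at substituted carbon path, -3.6 kcal/mol, are about the same.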